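What does this open chain do to become a ring, and which bonds change between which atoms?

Start with the groups at the reacting atoms in the reaction as drawn, `CO/[C:6](=[N:8]\C)[N-:7][N+:5]#[C:3]c1cc(F)cc(F)c1>>CO[c:6]1[n:8](C)[c:3](-c2cc(F)cc(F)c2)[n:5][n:7]1`. The step drawn here, read from left to right, is a ring closure of an N-imidoyl nitrile imine to a 4H-1,2,4-triazole.

In the reactant, five atoms form an open chain in the order C3, N5, N7, C6, N8. C3 carries a difluorophenyl ring, with both fluorines meta to the carbon joined to C3, and it has a triple bond to N5. N5 bears a formal positive charge, and its neighbour N7 bears a formal negative charge. N7 has a single bond to C6. C6 carries a methoxy group through its oxygen and has a double bond to N8. N8 carries a methyl group and stands at the far end of the chain from C3.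

Those two chain ends are the atoms that join: C3-N8 forms, and it is the one new sigma bond of the step. The product has a five-membered ring, and the two formal charges of the reactant are gone. Written with alternating bonds, the ring shows three further changes: N7-C6 rises to a double bond, C6-N8 drops to a single bond, and C3-N5 drops to a double bond. C3 now bears the difluorophenyl ring and two ring nitrogens, while N8 bears its methyl group and two ring carbons.

The two barriers are taken from the reactant at its lowest located minimum; one level serves throughout, B3LYP-D3(BJ)/def2-SVP in the gas phase, for geometries and harmonic frequencies too; in this class one molecule passes through the saddle point. The energy that vibrations keep at absolute zero, the zero-point energy, differs between starting point and saddle point: that difference is added to the electronic barrier. The correction of -0.4 kcal/mol carries this step's electronic barrier, 5.4 kcal/mol, to the barrier with zero-point energy, 5.0 kcal/mol. -0.5 kcal/mol is the median correction over 65 of the class's steps, and -0.6 kcal/mol to -0.4 kcal/mol holds four in five of them; the step told here lies at the upper end of that range. To estimate a further step of this class, take 0.5 kcal/mol off its electronic barrier and expect to be within 0.1 kcal/mol, as for at least four in five counted steps. For this step the median correction gives 4.9 kcal/mol, the computed barrier 5.0 kcal/mol: a gap of 0.1 kcal/mol, inside the margin.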